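A: Read the ether as drawn, `COc1ccc([C@@H:7]([O:8][CH:4]=[CH2:5])[CH:9]=[CH2:3])cc1`. C7 carries four groups: a para-methoxyphenyl ring, a hydrogen, O8 and the vinyl carbon C9. C9 and C3 make up the vinyl group on C7, with C3 as its methylene end. O8 leads on to C4, and C4 and C5 make up a second vinyl group, with C5 as its methylene end.

B: Which bonds must change?

A: C5-C3 forms and O8-C7 breaks. C4-O8 rises to a double bond and C7-C9 rises to a double bond, while C5-C4 drops to a single bond and C9-C3 drops to a single bond. At the transition state the reacting atoms form a ring of six atoms.

B: Then where is the fork, if every path changes the same bonds?

A: In the name of the path. The chair Z-alkene path and the boat Z-alkene path are drawn as `COc1ccc([C@@H:7]([O:8][CH:4]=[CH2:5])[CH:9]=[CH2:3])cc1>>COc1ccc(/[CH:7]=[CH:9]\[CH2:3][CH2:5][CH:4]=[O:8])cc1`, ending at `COc1ccc(/C=C\CCC=O)cc1`. The boat E-alkene path and the chair E-alkene path are drawn as `COc1ccc([C@H:7]([O:8][CH:4]=[CH2:5])[CH:9]=[CH2:3])cc1>>COc1ccc(/[CH:7]=[CH:9]/[CH2:3][CH2:5][CH:4]=[O:8])cc1`, ending at `COc1ccc(/C=C/CCC=O)cc1`. The starting ethers in these drawings are mirror images, and either enantiomer can take any of these paths.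

B: What would one expect from the structures alone?

A: The forecaster reasoned that a chair should stagger the forming and breaking bonds and seat the aryl group pseudo-equatorial on the way to the E-alkene. It reasoned that a chair leading to the Z-alkene would force the aryl group pseudo-axial, and that this chair would lie above the chair leading to the E-alkene. Both boats were expected to suffer eclipsing and a flagpole interaction, and the forecaster argued that they would lie above the chair leading to the E-alkene. The forecaster thought that the boat leading to the Z-alkene would keep the aryl group away from the flagpole, while the boat leading to the E-alkene would push it into the bow region. The forecaster judged that the first of these boats would lie below the second. The forecaster also judged that the chair leading to the Z-alkene would lie below both boats because one axial aryl group should matter less than the eclipsing of a boat. The setting, unless another is named: electronic energy, ωB97M-V/def2-TZVP//B3LYP-D3(BJ)/def2-SVP, the gas phase, with a barrier measured from the reactant at its lowest located minimum. The blind forecast that the barriers would rise in the order the chair E-alkene path, the chair Z-alkene path, the boat Z-alkene path and the boat E-alkene path does not hold: in rising order of the barrier in electronic energy above the reactant at its lowest located minimum at ωB97M-V/def2-TZVP//B3LYP-D3(BJ)/def2-SVP in the gas phase: the chair E-alkene path, 29.9 kcal/mol; the chair Z-alkene path, 31.4 kcal/mol; the boat E-alkene path, 34.3 kcal/mol; the boat Z-alkene path, 36.1 kcal/mol.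

B: Put the two chairs side by side.

A: The chair E-alkene path is favoured over the chair Z-alkene path, of the paths computed, and the barrier in electronic energy above the reactant at its lowest located minimum at ωB97M-V/def2-TZVP//B3LYP-D3(BJ)/def2-SVP in the gas phase of the chair Z-alkene path lies 1.5 kcal/mol above that of the chair E-alkene path.

B: And the boats?

A: The barrier in electronic energy above the reactant at its lowest located minimum at ωB97M-V/def2-TZVP//B3LYP-D3(BJ)/def2-SVP in the gas phase of the boat E-alkene path lies 4.4 kcal/mol above that of the chair E-alkene path. The barrier in electronic energy above the reactant at its lowest located minimum at ωB97M-V/def2-TZVP//B3LYP-D3(BJ)/def2-SVP in the gas phase of the boat Z-alkene path lies 6.2 kcal/mol above that of the chair E-alkene path. Across the four paths the calculation has a range of 6.2 kcal/mol between the lowest and the highest value of the barrier in electronic energy above the reactant at its lowest located minimum at ωB97M-V/def2-TZVP//B3LYP-D3(BJ)/def2-SVP in the gas phase in the series.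

B: What do the saddle points themselves look like?

A: Bond orders are Wiberg bond orders in the IAO basis and charges are IAO charges, at B3LYP-D3(BJ)/def2-SVP. The transition state is central in all four paths. The two forming and breaking bonds have made 42% of their change in bond order on average at the transition state of the chair Z-alkene path, and the two forming and breaking bonds have made 42% of their change in bond order on average at the transition state of the boat E-alkene path. The two forming and breaking bonds have made 43% of their change in bond order on average at the transition state of the boat Z-alkene path, and the two forming and breaking bonds have made 41% of their change in bond order on average at the transition state of the chair E-alkene path.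

B: Between C5-C3 and O8-C7, which has moved further in each?

A: At the transition state of the chair Z-alkene path, O8-C7 is further along than C5-C3, and at the transition state of the boat E-alkene path, C5-C3 is less advanced than O8-C7. At the transition state of the boat Z-alkene path, O8-C7 is further along than C5-C3, and O8-C7 is further along than C5-C3 at the transition state of the chair E-alkene path.

B: How even is the change of those two bonds across the four?

A: In rising order of the synchronicity at the transition state: the boat E-alkene path, 0.46; the boat Z-alkene path, 0.55, and the chair E-alkene path, 0.57, about the same; the chair Z-alkene path, 0.63.

B: Now the two ends of each path.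

A: In rising order of the reaction energy in electronic energy between the reactant and the product, each at its lowest located minimum at ωB97M-V/def2-TZVP//B3LYP-D3(BJ)/def2-SVP in the gas phase: the boat E-alkene path, -19.6 kcal/mol, and the chair E-alkene path, -19.6 kcal/mol, about the same; the boat Z-alkene path, -18.2 kcal/mol, and the chair Z-alkene path, -18.2 kcal/mol, about the same.

B: Does the reaction energy go along with the barrier here?

A: Among the four paths, in three of the four pairs that differ in both, the lower barrier in electronic energy above the reactant at its lowest located minimum at ωB97M-V/def2-TZVP//B3LYP-D3(BJ)/def2-SVP in the gas phase goes with the lower reaction energy between the reactant and the product, each at its lowest located minimum, in the other one with the higher; in two further pairs the barrier differs though the reaction energy does not.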